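For the step `CCC(=O)[C@H:7]([O:9][CH:6]=[CH2:3])[CH:1]=[CH2:8]>>CCC(=O)/[CH:7]=[CH:1]/[CH2:8][CH2:3][CH:6]=[O:9]`, which bonds change between the labelled atoms, and what is its barrier? The ring in which the bonds change holds six atoms at the saddle point, C3, C6, O9, C7, C1 and C8, in a boat. As drawn, from left to right, this step is a Claisen-type [3,3]-sigmatropic rearrangement of an allyl vinyl or allyl aryl ether, sulfide or amine.

The reactant `[CH2:3]=[CH:6][O:9][C@H:7]([CH:1]=[CH2:8])C(=O)CC` is an ether: O9 links C7 to C6, and C6 is doubly bonded to the methylene end C3. C7 is a stereocentre and bears one hydrogen, a vinyl group made of C1 and its methylene end C8, and the carbonyl carbon of a ketone that carries an ethyl group. C3-C8 forms, a new carbon-carbon single bond between the two methylene ends, and O9-C7 breaks. C6-O9 rises to a double bond, C3-C6 drops to a single bond, C7-C1 rises to a double bond and C1-C8 drops to a single bond. The product `CCC(=O)/[CH:7]=[CH:1]/[CH2:8][CH2:3][CH:6]=[O:9]` is an open chain: C6 is an aldehyde carbon bearing one hydrogen, C3 and C8 are adjacent methylene groups, and C7 and C1 each bear one hydrogen on a trans double bond beside the ketone.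

In this class one molecule passes through the saddle point; level, geometries and harmonic frequencies: B3LYP-D3(BJ)/def2-SVP, gas phase; both barriers count from the reactant at its lowest located minimum. No vibration is ever at rest; what all of them keep at absolute zero is the zero-point energy, and its change enters the barrier. This step has an electronic barrier of 28.4 kcal/mol; with zero-point energy it stands at 26.8 kcal/mol: a correction of -1.6 kcal/mol. The class is counted over 2,211 steps: their median correction is -1.4 kcal/mol, and four in five of them fall between -1.8 kcal/mol and -0.9 kcal/mol; the step told here lies inside that range. With 1.4 kcal/mol taken off, the electronic barrier met the barrier with zero-point energy within 0.5 kcal/mol in at least four of five counted steps; the same serves for a further step of the class. On this step the rule predicts 27.0 kcal/mol, the calculation finds 26.8 kcal/mol, 0.2 kcal/mol away, inside the margin.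

How often such an estimate holds was counted on some computed cases of the class; for further cases it may hold less often.

B3LYP-D3(BJ)/def2-SVP puts this step's electronic barrier too low: on the same geometries ωB97M-V/def2-TZVP gives 36.9 kcal/mol.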